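What happens to the atoms in `C[CH:6](C)[C:5](=[O:2])[N-:4][N+:1](C)(C)C>>C[CH:6](C)[N:4]=[C:5]=[O:2].C[N:1](C)C`, and how high is the barrier of this step?

C6-N4 has to form, and C6-C5 and N4-N1 have to break. As drawn, from left to right, this step is a Curtius-type rearrangement of an N-acyl aminimide, the carbon group passing from the acyl carbon to nitrogen as the tertiary amine leaves.

Start with the reactant, `C[CH:6](C)[C:5](=[O:2])[N-:4][N+:1](C)(C)C`. Its two nitrogen atoms are directly bonded to each other: N4 carries a formal minus charge and N1 a formal plus charge, and the molecule as a whole is neutral. N1 has four bonds, three of them to methyl groups and the fourth to N4. N4 has two bonds, one to N1 and one to C5. C5 is the carbonyl carbon, double-bonded to O2 and single-bonded to N4 and C6. C6 carries one hydrogen and two methyl groups.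

Two molecules come out of the step: the isocyanate `C[CH:6](C)[N:4]=[C:5]=[O:2]` and trimethylamine, `C[N:1](C)C`. In the isocyanate, C6 bears N4 in place of C5, and C5-N4 rises to a double bond, which gives C5 double bonds to both N4 and O2. N1 is now the neutral nitrogen of the amine, and neither nitrogen carries a formal charge.

B3LYP-D3(BJ)/def2-SVP for energies, geometries and harmonic frequencies alike, an ideal gas at 298.15 K and 1 atm; in this class one molecule passes through the saddle point, and barriers count from the reactant at its lowest located minimum. To reach a free energy of activation the electronic barrier is corrected for zero-point energy, for thermal enthalpy and, through minus the temperature times its change, for entropy. On this step a correction of -5.5 kcal/mol links the electronic barrier, 30.6 kcal/mol, to the barrier in free energy, 25.1 kcal/mol. Among 33 steps of this class the correction runs from -6.1 kcal/mol to -5.3 kcal/mol in four cases of five, with -5.8 kcal/mol as its median; the step told here lies inside that range. Once 5.8 kcal/mol was taken off, the electronic barrier came within the margin, 0.5 kcal/mol, of the barrier in free energy in at least four of five counted steps; estimate a further step likewise. What the median correction gives here, 24.8 kcal/mol, misses the computed 25.1 kcal/mol by 0.3 kcal/mol: inside the margin.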